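The rings here are a cyclopentane, a bridged bicycle holding both ring nitrogens, and a tetrahydropyran. The cyclopentane joins the bicycle through an amide carbonyl, and it reaches the tetrahydropyran through a secondary amine at a ring carbon further round. The whole reads `C1[C@H:2]2[N:3]([C:4](=[O:7])[CH2:1][CH3:6])[CH2:5][C@@H](N1C(=O)[C@]1(CC[C@H](C1)NC1CCOCC1)C(C)C)C2`. The neural network potential OrbMol v2 produced both energies and geometries. On the cyclopentane, a single quaternary carbon carries an isopropyl group and the linking carbonyl. In the bicycle, two bridgehead methine carbons, C2 and an unlabelled partner, are joined by a lone methylene and by two further paths, each holding a nitrogen and a methylene. The path of interest runs through N3 and C5, and N3 bears a propanoyl group: C4 is its carbonyl carbon, O7 its oxygen, and C1-C6 its ethyl tail. N3 sits between the bridgehead C2 and the ring methylene C5, while the acyl group on C4 turns against the cage. What happens here is a turn around the carbon-nitrogen bond in a tertiary amide. The drawing leaves several matters open. Which ring atom lies beside O7, and does the carbonyl exchange it for the other? Does N3 keep its three bonds in one plane during the turn, or does it fold? Does C4-N3 stretch at the top? Does the ethyl tail stay where it began, or does it follow? And what does the passage cost?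

The ring atoms answer first. C2 and C5 trade places: C2 is on the side of O7 in the starting form, C5 in the final form. The dihedral angle O7-C4-N3-C5 is about -165° in the starting form, 62° at the top of the barrier and about 0° in the final form, and the torsion O7-C4-N3-C2 runs from about -10° in the starting form to -56° at the top of the barrier and to about 180° in the final form. At the top of the barrier both groups on N3 lean toward O7, one on each face of the carbonyl plane. The geometry around the axis comes next. C4-N3 runs from 1.36 Å in the starting form to 1.44 Å at the top of the barrier and to 1.36 Å in the final form. The angle sum at N3 goes from 356° in the starting form to about 330° at the top of the barrier and to 360° in the final form. C4-O7 passes from 1.22 Å through 1.21 Å at the top of the barrier to 1.22 Å, and C4-C1 is 1.52 Å in the starting form, 1.50 Å at the top of the barrier and 1.51 Å in the final form. The ethyl tail has its own answer. C1-C4 turns as well on the way: the dihedral angle C6-C1-C4-O7 goes from about -10° in the starting form to 116° at the top of the barrier and to about -100° in the final form. The potential stands in for ωB97M-V with def2-TZVPD. The energies come last. Barriers count from the starting minimum, in gas-phase electronic energy. The passage over the top requires a barrier of 17.0 kcal/mol. A single initial conformer lies behind the barrier. The step ends 1.1 kcal/mol above its start, and the same top gives a barrier of 15.9 kcal/mol for the way back. Just one of the two ways over the top was computed.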